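In `CC(C)(C)O/[C:7](=[C:2](\C)[CH3:3])[CH:4]=[O:1]>>CC(C)(C)O/[C:7]([C:2](C)=[CH2:3])=[CH:4]/[OH:1]`, which bonds have to be made and broken between the named atoms, and what sits at each reacting atom? The step drawn here, read from left to right, is a [1,5] sigmatropic shift of hydrogen from a methyl group, cis to the carbonyl group, to the oxygen of an enone or enal, giving a dienol. H3-O1 forms and H3-C3 breaks, with H3 passing from C3 to O1. In the reactant `C[C:2]([CH3:3])=[C:7]([CH:4]=[O:1])OC(C)(C)C`, O1 is the carbonyl oxygen, double-bonded to C4, which carries one hydrogen and is joined to C7. C7 bears the tert-butoxy group through its ether oxygen and is double-bonded to C2. C2 carries two methyl groups, and C3 is the carbon of one of them, with H3 among its three hydrogens. In the product `[CH2:3]=[C:2](C)/[C:7](=[CH:4]\[OH:1])OC(C)(C)C`, C3-C2 rises to a double bond, making C3 a methylene end, and C7-C4 rises to a double bond. C2-C7 drops to a single bond, and C4-O1 drops to a single bond, with O1 now a hydroxyl oxygen bonded to the former H3. Across C7-C4, O1 stands trans to the tert-butoxy oxygen as drawn. Every barrier is taken from the reactant at its lowest located minimum; nothing was optimised in a solvent model: the gas-phase geometries are kept, and the energy in such a model is computed on them as they are; all barriers rest on electronic energies from B3LYP-D3(BJ)/def2-SVP. For this step a barrier of 27.9 kcal/mol in the gas phase stands beside one of 28.8 kcal/mol in a conductor-like polarizable continuum model of acetonitrile: the change of medium shifts the barrier by +0.9 kcal/mol. With 169 steps of this class counted, the barrier shifts by a median of +1.1 kcal/mol, in eight of ten steps by +0.7 kcal/mol to +1.5 kcal/mol; this step is one of the counted; it lies within that span. Turning to a further step of this class, add 1.1 kcal/mol to its barrier in the gas phase to estimate the one in the conductor-like model of acetonitrile, in most cases within 0.4 kcal/mol, the farthest that the span runs from its median; the margin speaks of the shift alone and leaves open whether the continuum model is right. Taking this step as the case, 27.9 kcal/mol plus 1.1 kcal/mol is 29.0 kcal/mol, and the calculation in the conductor-like model of acetonitrile has 28.8 kcal/mol, and that leaves 0.2 kcal/mol, inside the margin; the barrier in the gas phase, left as it is, lies 0.9 kcal/mol from the value computed in the conductor-like model of acetonitrile.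

How often such an estimate holds was counted on some computed cases of the class; for further cases it may hold less often.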